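`COC(=O)[N:1]=[N+:6]=[N-:7].CC(C)/[CH:4]=[CH:5]\C>>COC(=O)[N:1]1[N:6]=[N:7][C@@H:4](C(C)C)[C@H:5]1C`

`COC(=O)[N:1]=[N+:6]=[N-:7].CCC/[CH:4]=[CH:5]\C>>CCC[C@@H:4]1[N:7]=[N:6][N:1](C(=O)OC)[C@@H:5]1C`

The pair shown is made of two reactions of a single class: each time, from left to right as drawn, a 1,3-dipolar cycloaddition of an azide to an alkene.

In the isopropyl member and the propyl member alike, the left-hand side holds the same azide: a methoxycarbonyl group on N1 and the nitrogen chain N1, N6, N7, with a formal plus charge on N6 and a formal minus charge on N7. Its partner on that side is an alkene with a C4-C5 double bond and a methyl group on C5. The right-hand side is one molecule each time, with a ring of five atoms: N1, N6, N7, C4 and C5. Two bonds are new there: N1-C5 forms and N7-C4 forms. Nothing gets cut apart outright. N1-N6 drops to a single bond, and C4-C5 drops to a single bond. The formal charges on N6 and N7 are gone. Now the one thing that differs: the group on C4, isopropyl in the isopropyl member and propyl in the propyl member. The isopropyl group joins C4 through its middle carbon, the propyl group through its end carbon. On each side the group sits on C4 itself, an atom whose bonds change: an alkene carbon on the left-hand side, a ring carbon bonded to N7 and C5 on the right-hand side.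

Gas phase and electronic energy are common to the four reaction energies; the same structures, those optimised at B3LYP-D3(BJ)/def2-SVP, are used at both levels; one definition serves both members: right-hand side less left-hand side, taken between the separate, relaxed molecules of the two sides; reaction energies are ranked with their signs, the more negative being the lower, and not ranked at 1.0 kcal/mol or less apart.

At B3LYP/def2-SVP the reaction energy of the isopropyl member is -23.3 kcal/mol and that of the propyl member -24.7 kcal/mol, so that the propyl member lies 1.4 kcal/mol lower.

At B3LYP-D3(BJ)/def2-SVP, -31.3 kcal/mol is computed as the reaction energy of the isopropyl member, -31.2 kcal/mol as that of the propyl member; neither is named as the lower, since 0.1 kcal/mol is too close to call.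

The difference, the propyl member's reaction energy less the isopropyl member's, is what a formal exchange would cost or give: the propyl member's reaction forwards together with the isopropyl member's backwards.

On going from B3LYP/def2-SVP to B3LYP-D3(BJ)/def2-SVP the reaction energy of the isopropyl member shifts by -8.0 kcal/mol, the one of the propyl member by -6.5 kcal/mol; with its sign, the difference is -1.4 kcal/mol before and +0.1 kcal/mol after the change, 1.5 kcal/mol apart.

For this class the count runs over 837 pairs, which draw on 758 reactions: a reaction energy shifts by 7.1 kcal/mol in the median, a difference by 0.6 kcal/mol (sizes only); eight in ten differences change by 1.2 kcal/mol at most; a lower member can be named at B3LYP/def2-SVP in 578 pairs: at B3LYP-D3(BJ)/def2-SVP the same member is lower in 501, the other in none, and the call is too close in 77; this pair was itself counted for the class.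

On a further pair from this class, estimate the difference at B3LYP-D3(BJ)/def2-SVP by the one at B3LYP/def2-SVP; eight times out of ten the two lie within 1.2 kcal/mol; the lower member stays the lower in 501 of 578 pairs that can be ranked; one reaction energy alone shifts by 7.1 kcal/mol in the median, at least double the 0.6 kcal/mol of a difference; the 1.2 kcal/mol reflects how the differences scatter, not how accurate either level is.

The rule, applied to this pair, misses by 1.5 kcal/mol, outside the 1.2 kcal/mol allowed; at B3LYP/def2-SVP the lower reaction energy belongs to the propyl member; at B3LYP-D3(BJ)/def2-SVP the call is too close.

How often such an estimate holds was counted on some computed cases of the class; for further cases it may hold less often.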